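`C#C[C:6](C)=[O:9].C=[CH:2][CH:1](C)[NH2:7]`

C6 is a carbonyl carbon: O9 sits on it by a double bond, and its other two neighbours are a methyl group and an ethynyl group. C1 in the amine carries a methyl group, a hydrogen, the amino nitrogen N7 and a vinyl group, attached through its inner carbon C2. N7 has two hydrogens, and one of them is H7.

Written out, the step is `C#C[C:6](C)=[O:9].C=[CH:2][CH:1](C)[NH2:7]>>[H]/[N:7]=[CH:1]/C.C#C[C:6](C)([OH:9])[CH:2]=C`.

Reading across the arrow, the vinyl group leaves C1 and ends on C6, and H7 leaves N7 and ends on O9. So C2-C6 and H7-O9 form, C1-C2 and N7-H7 break, C1-N7 rises to a double bond and C6-O9 drops to a single bond. One product is a small imine, where C1 keeps its methyl group and N7 keeps one hydrogen. The other is a tertiary alcohol, and its C6 holds the ethynyl, methyl, hydroxyl and vinyl groups. At the transition state the reacting atoms form a ring of six atoms: C1, C2, C6, O9, H7 and N7.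

From the structures alone, the forecaster reasoned that the alkyne conjugated to the carbonyl should make C6 welcome C2 and O9 take the proton readily. The forecaster reasoned that the ordinary single bond C1-C2 would have no reason to break until bonding to C6 had built up, so C2-C6 should change before C1-C2. The transition state should then be late, with C2 already bonded to C6 and the proton largely on the oxygen. The forecaster concluded that the path would run in two stages through a single saddle: addition with proton transfer and then fragmentation. The forecaster expected a barrier well above that of a typical ene reaction, because a carbon-carbon bond would have to break with only modest help from the nitrogen lone pair and the vinyl group should be a poor migrating partner.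

Now the calculation. The level is B3LYP-D3(BJ)/def2-SVP in the gas phase and the energies are given in electronic energy, unless something else is named; a barrier is counted from the complex of the two partners. Bond orders are Wiberg bond orders in the IAO basis.

Follow the atoms from the reactant end. The two bonds that must form are C2-C6 and H7-O9, and the two that must break are C1-C2 and N7-H7. Those four distances and bond orders are what to watch at each stop. At 3% of the stretch of the path in which the bonds change the electronic energy at B3LYP-D3(BJ)/def2-SVP in the gas phase is 21.8 kcal/mol above the complex of the two partners, with C2-C6 at 2.42 Å (bond order 0.07), H7-O9 at 1.78 Å (0.06), C1-C2 at 1.60 Å (0.94), N7-H7 at 1.02 Å (0.86).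

Where does the transition state lie? The transition state comes at 55% of the stretch of the path in which the bonds change. What do the four bonds look like at that saddle point? At 55% of the stretch of the path in which the bonds change the electronic energy at B3LYP-D3(BJ)/def2-SVP in the gas phase is 59.8 kcal/mol above the complex of the two partners, with C2-C6 at 1.89 Å (bond order 0.58), H7-O9 at 1.48 Å (0.20), C1-C2 at 2.10 Å (0.40), N7-H7 at 1.08 Å (0.70). And how do they stand against each other there? At the transition state, C2-C6 is further along than N7-H7, and at the transition state, C1-C2 is further along than N7-H7. N7-H7 and H7-O9 are about equally far along at the transition state. As to where the saddle stands, the blind forecast that the transition state would be late does not hold: judged by how far the bond changes have come, the transition state is central. The forecast that the proton would be largely on the oxygen does not hold either: at the saddle H7 is still mostly on N7.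

What does it cost to reach this point? The climb comes out as a barrier in electronic energy above the complex of the two partners at B3LYP-D3(BJ)/def2-SVP in the gas phase that comes to 59.8 kcal/mol. Beside it stands a barrier in electronic energy above the complex of the two partners at ωB97M-V/def2-TZVP//B3LYP-D3(BJ)/def2-SVP in the gas phase that comes to 66.6 kcal/mol. The blind forecast of 37.0 kcal/mol for the barrier in electronic energy above the complex of the two partners at B3LYP-D3(BJ)/def2-SVP in the gas phase came out 22.8 kcal/mol too low.

Next question: do the four bonds change together or one after the other? Each has a midpoint to read off. Take the two carbon-carbon bonds, then the two bonds to H7. C2-C6 reaches half of its change at 48% of the stretch of the path in which the bonds change, and C1-C2 reaches half of its change at 49% of that stretch. N7-H7 reaches half of its change at 67% of that stretch, and H7-O9 reaches half of its change at 68% of that stretch. Along the path C1-C2 changes before N7-H7, and along the path N7-H7 lags behind C2-C6. Along the path C1-C2 changes before H7-O9. On the two carbon-carbon bonds, the blind forecast that C2-C6 would change before C1-C2 along the path stays open: the calculation does not settle it. The forecast that the path would run in two stages does not hold: along the path the bonds change in one stage.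

One more stop, past the saddle point, with the same four bonds to read. At 98% of the stretch of the path in which the bonds change the electronic energy at B3LYP-D3(BJ)/def2-SVP in the gas phase is 28.9 kcal/mol above the complex of the two partners, with C2-C6 at 1.58 Å (bond order 0.94), H7-O9 at 1.00 Å (0.69), C1-C2 at 2.49 Å (0.05), N7-H7 at 1.56 Å (0.19). At 98% of that stretch the path is not yet at its end: the energy there lies 25.0 kcal/mol above the minimum at the product end of the path. The calculation gives a 3.9 kcal/mol reaction energy in electronic energy between the minima at the two ends of the path at B3LYP-D3(BJ)/def2-SVP in the gas phase.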